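Which groups sit on or next to the reacting atoms in `CC(C)O[C:3](=[CH2:1])[N-:9][N+:4]#[C:7]c1ccccc1>>CC(C)O[C:3]1=[N:9][N:4]=[C:7](c2ccccc2)[CH2:1]1`? The step drawn here, read from left to right, is a 1,5-electrocyclisation of an N-vinyl nitrile imine.

C3 carries an isopropoxy group through its oxygen, and C7 carries a phenyl ring. C1 is a methylene end with two hydrogens and no other substituent. N9 and N4 carry no substituent either: N9 bears the formal negative charge and N4 the formal positive charge.

How are these atoms linked in the reactant? The reactant `[CH2:1]=[C:3]([N-:9][N+:4]#[C:7]c1ccccc1)OC(C)C` is an open chain apart from its phenyl ring. Starting at the methylene end, C1 is double bonded to C3, C3 is single bonded to N9, N9 is single bonded to N4, and N4 is triple bonded to C7. C1 and C7 stand at the two ends of this chain, and no bond joins them.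

Which bonds change? One bond forms: C7-C1, the new bond between the two ends of the chain. N9-C3 rises to a double bond. C3-C1 drops to a single bond. C7-N4 passes from a triple to a double bond. As drawn, no bond breaks, and both hydrogens stay on C1.

What is new in the product? The neutral molecule `CC(C)O[C:3]1=[N:9][N:4]=[C:7](c2ccccc2)[CH2:1]1` holds a new five-membered ring with two carbon-nitrogen double bonds, and the formal charges are gone. C1 is now a ring methylene between C3 and C7, C3 bears the isopropoxy group, and C7 bears the phenyl ring.

Electronic energies in the gas phase, barriers from the reactant at its lowest located minimum; both levels on geometries from B3LYP-D3(BJ)/def2-SVP.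

This step's barrier reads 14.6 kcal/mol at B3LYP-D3(BJ)/def2-SVP and 11.7 kcal/mol at ωB97M-V/def2-TZVP, a move by -2.9 kcal/mol. For that change the class's median is -3.2 kcal/mol over 52 steps computed alike; eight of ten lie between -4.3 kcal/mol and -2.9 kcal/mol; this step lies at the upper edge of that span. The barrier at B3LYP-D3(BJ)/def2-SVP with the class's median added came within 1.1 kcal/mol of the barrier at ωB97M-V/def2-TZVP in eight of ten or more of these steps: allow for as much on a next step of the class. On this step itself 14.6 kcal/mol with the median added gives 11.4 kcal/mol, 0.3 kcal/mol from the 11.7 kcal/mol at ωB97M-V/def2-TZVP: within that allowance; with nothing added the two barriers lie 2.9 kcal/mol apart; this step is one of the 52 steps counted.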